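Take nothing on trust, and begin with the drawing: `c1(F)ccc(cc1)/[N:3]=[CH:11]\[C@@H]1[C@]2(OC2)CC[C@H]2C(C)(C)[C@H]2[C@@H]1C(C=O)=C.C1[CH:5]=[C:9]([N:7]2[C@H]([C:10](=O)[OH:4])CCC2)CCC1>>C(=O)C(=C)[C@@H]1[C@H]([C@@H:11]([NH:3]c2ccc(F)cc2)[C@H:5]2/[C:9](CCCC2)=[N+:7]2\CCC[C@H]2[C:10](=O)[O-:4])[C@@]2(CO2)CC[C@H]2C([C@@H]12)(C)C`.

The substrate is built on a seven-membered carbocycle. A cyclopropane bearing two methyl groups is fused to that ring, and an epoxide shares one of its carbons. C11 is bonded to a ring carbon whose two ring neighbours are the epoxide carbon and the carbon bearing a side chain with a formyl group and a terminal methylene. C11 itself holds one hydrogen and a double bond to N3, and N3 bears a para-fluorophenyl ring.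

The cyclohexanone proline enamine has one six-membered and one five-membered ring. C5 bears one hydrogen and is double-bonded to C9, and C9 bears N7, the ring nitrogen of the proline unit. The ring carbon next to N7 carries the carboxylic acid group, in which C10 is bonded to O4 and O4 to H4.

What must change? C11-C5 forms, N3-H4 forms and H4-O4 breaks: two bonds form and one breaks. As drawn, C9-C5 becomes single, N7-C9 becomes a double bond and C11-N3 drops to a single bond. The product carries a positive charge on N7 and a negative charge on O4.

The drawing shows an addition of a proline enamine to an imine.

That drawing leaves the saddle point open. How close are C11 and C5 there? Does H4 sit nearer O4 or N3? And what goes on at C9, N7 and C10?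

The optimised structure has C11-C5 measuring 2.38 Å and N3-H4 at 1.08 Å and H4-O4 at 1.46 Å in the transition state. For comparison, the calculation shows H4-O4 at 0.99 Å at the start of the path, an N3-H4 distance of 1.02 Å at the path's end and a C11-C5 distance of 1.58 Å at the path's end.

Distances are one measure; what of the bonding itself? Here the Wiberg bond orders stem from GFN2-xTB. The three bonds that form or break have a C11-C5 bond order of 0.27 at the transition state, an N3-H4 bond order of 0.71 and an H4-O4 bond order of 0.17. Around the enamine nitrogen there is a C9-C5 bond order of 1.45 beside an N7-C9 bond order of 1.30. On the imine and acid sides stand a C11-N3 bond order of 1.45 and an O4-C10 bond order of 1.36.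

Only now can the sceptic ask for energies: how high does the barrier lie, and where does the step end?

The source of both geometries and energies is OrbMol v2 (a neural network potential).

The zero is the separate molecules, in gas-phase electronic energy, if nothing else is said.

The calculation shows a barrier of 4.1 kcal/mol. The balance of the whole step is a -18.1 kcal/mol reaction energy between the isolated, relaxed molecules of both sides. The path was followed from a single initial conformer. The potential approximates ωB97M-V/def2-TZVPD. A fit to DFT on like steps lowered the energy of the saddle point by three tenths of a kcal/mol.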